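The forecaster could see the two reactants, `C[NH:3][C:2]#N` and `O[CH:9]=[CH2:4]`, the product `C[NH:3][CH2:4][C@H:9](O)[C:2]#N`, and the list of bonds that change. It could see no length, no bond order and no energy from the calculation.

What the drawings show is plain enough. In the cyanamide, N3 carries a methyl group and a hydrogen and is bonded to the cyano carbon C2. In the other reactant, C9 carries the hydroxyl group and is double-bonded to the methylene carbon C4. In the product the cyano carbon sits on C9 and the methylamino nitrogen sits on C4. N3-C2 breaks, C2-C9 forms, N3-C4 forms, and C9-C4 drops to a single bond. The four reacting atoms make up a four-membered ring at the transition state.

The forecaster reasoned that a ring of four atoms with no catalyst should be costly. It reasoned that cutting a bond to the cyano carbon should add to that cost. The forecaster thought that the hydroxyl group and the cyano group would soften the barrier somewhat, and it expected the cost of the small ring and of the breaking bond to weigh more. On the geometry, the forecaster pictured C9 as the carbon that would attack the cyano carbon, and it pictured N3 as a released nucleophile that would close onto C4 afterwards. It therefore expected the carbon-carbon contact to be the tighter of the two new bonds and the nitrogen-carbon contact to be the longer one. The forecaster judged that the bonds would be about evenly made and broken, and it reasoned that the transition state should then be central.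

The energies are electronic energies at B3LYP-D3/TZVP in the gas phase, each side as the set optimised it, each molecule on its own: the energies and the saddle point come from the RGD1 data set, which assigned the saddle point to this reaction with a trained classifier and reports no path followed from it at a DFT level. Ours are the bond orders (Wiberg, IAO basis) and the IAO charges, at B3LYP-D3(BJ)/def2-SVP on the set's geometries.

At the saddle point the calculation gives 1.67 Å for C2-C9 and 2.10 Å for N3-C4 and 1.48 Å for N3-C2 at the transition state. The bond orders belong beside these distances: the calculation finds a bond order of 0.68 for C2-C9, a bond order of 0.44 for N3-C4 and a bond order of 0.89 for N3-C2. The former double bond shows a bond order of 1.18 for C9-C4. On how much of its change each new bond has made: C2-C9 has made 67% of its change in bond order, and N3-C4 has made 43% of its change in bond order. For the breaking bond, N3-C2 has made 27% of its change in bond order. On the two new bonds: at the transition state, C2-C9 is further along than N3-C4. Across all three, the three forming and breaking bonds have made 46% of their change in bond order on average at the transition state.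

Now the energies. The calculation gives a barrier above the separate reactants that comes to 53.4 kcal/mol. For the step as a whole it gives a -16.1 kcal/mol reaction energy. The way back has a 69.5 kcal/mol reverse barrier above the product.

That leaves the verdicts, item by item. On the carbon-carbon distance: the blind forecast of 2.05 Å for C2-C9 at the transition state was 0.38 Å too long. On the nitrogen-carbon distance: the forecast of 2.30 Å for N3-C4 was 0.20 Å too long. On the position of the saddle point: the blind forecast that the transition state would be central holds: this is a central transition state. On the height of the climb: the blind forecast of 46.0 kcal/mol for the barrier was 7.4 kcal/mol too low.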